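On the left of `[CH3:1][OH:6].CC(=O)OC[C:4](C1CC1)=[O:7]>>[CH2:1]=[O:6].CC(=O)OC[C@@H:4](C1CC1)[OH:7]`, C4 carries O7 as a carbonyl oxygen, a cyclopropyl group and a methylene group whose carbon is bound to the oxygen of an ester group. In the other molecule, C1 carries O6 and H1, and O6 carries H6. As drawn, from left to right, this step is an uncatalysed transfer of two hydrogens from an alcohol to a carbonyl group. Two bonds form, H1-C4 and H6-O7, and two break, H1-C1 and O6-H6. C1-O6 rises to a double bond and C4-O7 drops to a single bond.

The forecaster pictured all these changes happening together in one cyclic arrangement. It reasoned that no metal or acid would be there to polarize the carbonyl group or organize the partners. It expected H1 to have to cross a considerable distance between two carbons. The forecaster argued that partial charges would build up with nothing to stabilize them. It thought the ester group would make C4 more electrophilic, and that the cyclopropyl group would resist this slightly. Both groups were thought to modulate the barrier and no more. For the overall energy, the forecaster reasoned that making formaldehyde would be costly, since it has no alkyl substituents to donate into it. It expected reduction of the ketone to return less, because the cyclopropyl group and the two carbon substituents would stabilize that ketone. The ester group should narrow the gap, and the step should still be uphill.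

Unless something else is named, barriers are counted from the separated molecules and given in electronic energy, in the gas phase, at ωB97M-V/def2-TZVP//B3LYP-D3(BJ)/def2-SVP. For the saddle point, the calculation finds a barrier that comes to 32.7 kcal/mol above the separated molecules, in electronic energy at ωB97M-V/def2-TZVP//B3LYP-D3(BJ)/def2-SVP in the gas phase. The blind forecast of 41.0 kcal/mol for the barrier in electronic energy above the separated molecules at ωB97M-V/def2-TZVP//B3LYP-D3(BJ)/def2-SVP in the gas phase lies 8.3 kcal/mol over the calculated value.

The other zero is the complex of the two partners at the reactant end of the path. From there the step shows a barrier that comes to 39.3 kcal/mol above the complex of the two partners, in electronic energy at ωB97M-V/def2-TZVP//B3LYP-D3(BJ)/def2-SVP in the gas phase. Counted from the complex of the two partners the barrier in electronic energy at B3LYP-D3(BJ)/def2-SVP in the gas phase is 11.9 kcal/mol higher than counted from the separated molecules. The depth of the complex is no sharp number here: in a double-zeta basis close partners borrow each other's basis functions, and that lowers both the complex and the transition state by a few kcal/mol against the separated molecules.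

Next comes the level of theory. Keeping the structures of the saddle point and of the minima on both sides as B3LYP-D3(BJ)/def2-SVP gave them, the barrier in electronic energy above the separated molecules in the gas phase is 22.6 kcal/mol at B3LYP-D3(BJ)/def2-SVP, 32.3 kcal/mol at B3LYP/6-31G(d), 26.7 kcal/mol at B3LYP-D3(BJ)/6-31G(d), 20.7 kcal/mol at PBE0-D3(BJ)/def2-SVP and 32.7 kcal/mol at ωB97M-V/def2-TZVP. Three of these levels can each be set against the level that supplied the geometries. First, set against B3LYP-D3(BJ)/def2-SVP, B3LYP/6-31G(d)//B3LYP-D3(BJ)/def2-SVP raises the barrier, counted from the separated molecules, by 9.7 kcal/mol; both barriers are in electronic energy in the gas phase. Next, set against B3LYP-D3(BJ)/def2-SVP, B3LYP-D3(BJ)/6-31G(d)//B3LYP-D3(BJ)/def2-SVP raises the barrier, counted from the separated molecules, by 4.1 kcal/mol; both barriers are in electronic energy in the gas phase. Then, set against B3LYP-D3(BJ)/def2-SVP, PBE0-D3(BJ)/def2-SVP//B3LYP-D3(BJ)/def2-SVP lowers the barrier, counted from the separated molecules, by 1.9 kcal/mol; both barriers are in electronic energy in the gas phase.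

The last setting varied is the medium around the molecules. At B3LYP-D3(BJ)/def2-SVP, in electronic energy, a conductor-like polarizable continuum model of toluene in place of the gas phase raises the barrier, counted from the separated molecules, by 2.3 kcal/mol, and at B3LYP-D3(BJ)/def2-SVP, in electronic energy, the SMD (solvation model based on density) continuum model of toluene in place of the gas phase raises the barrier, counted from the separated molecules, by 2.1 kcal/mol. At B3LYP-D3(BJ)/def2-SVP, in electronic energy, a conductor-like polarizable continuum model of acetonitrile in place of the gas phase raises the barrier, counted from the separated molecules, by 4.1 kcal/mol, and at B3LYP-D3(BJ)/def2-SVP, in electronic energy, the SMD (solvation model based on density) continuum model of acetonitrile in place of the gas phase raises the barrier, counted from the separated molecules, by 3.6 kcal/mol.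

There remains the place where the step leads. The path ends with a reaction energy of 8.6 kcal/mol between the minima at the two ends of the path, in electronic energy at ωB97M-V/def2-TZVP//B3LYP-D3(BJ)/def2-SVP in the gas phase. The same path carries a reaction energy of 9.6 kcal/mol between the minima at the two ends of the path, in electronic energy at B3LYP-D3(BJ)/def2-SVP in the gas phase. The two sides show a reaction energy of 8.6 kcal/mol between the separate, relaxed molecules of the two sides, in electronic energy at ωB97M-V/def2-TZVP//B3LYP-D3(BJ)/def2-SVP in the gas phase. The blind forecast of 8.0 kcal/mol for the reaction energy in electronic energy between the separate, relaxed molecules of the two sides at ωB97M-V/def2-TZVP//B3LYP-D3(BJ)/def2-SVP in the gas phase lies 0.6 kcal/mol under the calculated value and counts as a hit.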